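`CC(C)[C:4]1=[C:5](Cl)[C:6](=[O:10])[C:7](=[O:1])[O:3]1>>CC(C)[C:4]([C:5](Cl)=[C:6]=[O:10])=[O:3].[C-:7]#[O+:1]`

`Fc1ccc([C:4]2=[C:5](Cl)[C:6](=[O:10])[C:7](=[O:1])[O:3]2)cc1>>[O+:1]#[C-:7].Fc1ccc([C:4](=[O:3])[C:5](Cl)=[C:6]=[O:10])cc1`

Each of the two reactions drawn here, read from left to right, is a loss of carbon monoxide from a furan-2,3-dione to an alpha-oxoketene.

The isopropyl member and the 4-fluorophenyl member start from the same five-membered ring of one oxygen and four carbons, with the same chlorine substituent and the same two carbonyl groups. Going round the ring, O3 is bonded to C4, C4 to C5 by a double bond, C5 to C6, C6 to C7, and C7 back to O3. Chlorine sits on C5, O10 is the carbonyl oxygen on C6, and O1 is the carbonyl oxygen on C7. In both members two bonds break, O3-C7 and C7-C6, and no new bond forms. C7 and O1 depart as carbon monoxide, with C7-O1 drawn double in the ring and triple in the product. In the remaining atoms O3-C4 rises to a double bond, C5-C4 drops to a single bond and C6-C5 rises to a double bond. The second product is an open chain: C4 is a ketone carbon bearing O3, C5 carries the chlorine, and C6 with O10 forms the ketene end. The one group that differs stands on C4: an isopropyl group bound through its central carbon in the isopropyl member, a 4-fluorophenyl group bound through the ring carbon opposite the fluorine in the 4-fluorophenyl member. C4 is no end of a breaking bond; it stands next to O3, which is one, and the bond from C4 to the group is drawn alike on both sides.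

For either member a barrier is the height above the reactant at its lowest located minimum; a gap is called only where it is larger than 1.0 kcal/mol; every barrier below is an electronic energy in the gas phase; both levels are asked on one set of geometries, optimised at B3LYP-D3(BJ)/def2-SVP.

At B3LYP-D3(BJ)/def2-SVP the calculation gives 30.7 kcal/mol for the isopropyl member and 35.4 kcal/mol for the 4-fluorophenyl member; between the two lies a gap of 4.7 kcal/mol, the isopropyl member being the lower.

The isopropyl member comes to a barrier of 28.2 kcal/mol at B3LYP-D3(BJ)/def2-TZVP, the 4-fluorophenyl member to one of 31.7 kcal/mol; between the two lies a gap of 3.5 kcal/mol, the isopropyl member being the lower.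

Going from B3LYP-D3(BJ)/def2-SVP to B3LYP-D3(BJ)/def2-TZVP, the barrier of the isopropyl member moves by -2.5 kcal/mol, that of the 4-fluorophenyl member by -3.7 kcal/mol; the gap, the 4-fluorophenyl member's barrier less the isopropyl member's, goes from +4.7 kcal/mol to +3.5 kcal/mol: a move of 1.2 kcal/mol.

Taking the counted pairs of the class together, 345 pairs of 238 reactions, barriers move by 3.4 kcal/mol in the median, gaps by 0.2 kcal/mol, each taken without its sign; in eight of ten pairs the gap moves by 0.7 kcal/mol at most; counted over the 196 pairs whose gap is called at B3LYP-D3(BJ)/def2-SVP: the same order at B3LYP-D3(BJ)/def2-TZVP in 179, the other order in none, too close to call in 17; this pair is one of those counted.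

When a further pair of the class is taken up, the estimate of the gap at B3LYP-D3(BJ)/def2-TZVP is the gap at B3LYP-D3(BJ)/def2-SVP, to within 0.7 kcal/mol in eight cases of ten; the barriers themselves move at least twice as far: 3.4 kcal/mol in the median against 0.2 kcal/mol; the 0.7 kcal/mol comes from the spread of the gaps' moves and holds nothing of the error of either level.

Here the gap moves by 1.2 kcal/mol and so lies beyond the 0.7 kcal/mol that eight of ten keep; the order of the two holds, with the isopropyl member the lower at B3LYP-D3(BJ)/def2-SVP as at B3LYP-D3(BJ)/def2-TZVP.

How often such an estimate holds was counted on some computed cases of the class; for further cases it may hold less often.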